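Start with the structures as drawn: `N#CC[C:2]#[N+:9][S-:6].C/[N:1]=[CH:7]/CCC#N>>C[N:1]1[S:6][N:9]=[C:2](CC#N)[C@@H:7]1CCC#N`. On the left, C2 carries a methylene group with a cyano group on it and has a triple bond to N9, and N9 is joined to S6. N9 bears the positive formal charge, S6 the negative one. In the other partner, N1 bears a methyl group, while C7 bears a hydrogen and a two-carbon chain ending in a cyano group. Now compare the two sides. C2-C7 forms, S6-N1 forms, C2-N9 drops to a double bond, and C7-N1 drops to a single bond. The drawn product holds a five-membered ring.

The step drawn here, read from left to right, is a 1,3-dipolar cycloaddition of a nitrile sulfide to an imine. This way round is computed here as a rival to the other one; whether partners of these two kinds take it in an experiment is not said here.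

So what do you quote as the barrier of this step? Which kind of energy do you take, and from which zero do you count?

Let us fix a home base. Throughout, the level is ωB97M-V/def2-TZVP//B3LYP-D3(BJ)/def2-SVP in the gas phase and the energies are given in electronic energy, unless something else is named; a barrier is counted from the separated molecules. From there, the calculation finds a barrier of 12.2 kcal/mol in electronic energy above the separated molecules at ωB97M-V/def2-TZVP//B3LYP-D3(BJ)/def2-SVP in the gas phase.

Now walk along the kinds of energy. Next comes a barrier of 13.2 kcal/mol in electronic energy with zero-point energy above the separated molecules at ωB97M-V/def2-TZVP//B3LYP-D3(BJ)/def2-SVP in the gas phase.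

What is the enthalpy of activation? It is the heat taken up at constant pressure in passing from the reactants to the transition state. For this saddle point you have a barrier of 12.5 kcal/mol in enthalpy above the separated molecules at ωB97M-V/def2-TZVP//B3LYP-D3(BJ)/def2-SVP in the gas phase. Going from electronic energy to enthalpy at B3LYP-D3(BJ)/def2-SVP in the gas phase moves the barrier, counted from the separated molecules, by 0.3 kcal/mol, which counts as about the same.

And free energy? The computed value is a barrier of 27.4 kcal/mol in free energy (harmonic, 1 atm) above the separated molecules at ωB97M-V/def2-TZVP//B3LYP-D3(BJ)/def2-SVP in the gas phase. Going from electronic energy to free energy (harmonic, 1 atm) at B3LYP-D3(BJ)/def2-SVP in the gas phase raises the barrier, counted from the separated molecules, by 15.2 kcal/mol. Treat the low modes after Grimme and you arrive at a barrier of 27.6 kcal/mol in free energy (low modes after Grimme, 1 atm) above the separated molecules at ωB97M-V/def2-TZVP//B3LYP-D3(BJ)/def2-SVP in the gas phase. Switch the standard state and you have a barrier of 25.5 kcal/mol in free energy (harmonic, 1 M) above the separated molecules at ωB97M-V/def2-TZVP//B3LYP-D3(BJ)/def2-SVP in the gas phase. With both changes, you have a barrier of 25.7 kcal/mol in free energy (low modes after Grimme, 1 M) above the separated molecules at ωB97M-V/def2-TZVP//B3LYP-D3(BJ)/def2-SVP in the gas phase.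

Up to now, every count has started from the separated molecules. The two partners also form a complex, and that minimum is a starting point of its own. Counted from there, the saddle point has a barrier of 21.5 kcal/mol in electronic energy above the complex of the two partners at ωB97M-V/def2-TZVP//B3LYP-D3(BJ)/def2-SVP in the gas phase. Its free-energy counterpart is a barrier of 25.3 kcal/mol in free energy (harmonic, 1 atm) above the complex of the two partners at ωB97M-V/def2-TZVP//B3LYP-D3(BJ)/def2-SVP in the gas phase.

How far apart do the two zeros lie? Counted from the complex of the two partners the barrier in electronic energy at B3LYP-D3(BJ)/def2-SVP in the gas phase is 11.3 kcal/mol higher than counted from the separated molecules. One caution: in a basis of this size each partner borrows the other's basis functions once the two are close, which lowers the complex and the transition state by a few kcal/mol against the separated molecules (basis-set superposition).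

Where does the step lead?

The step has a reaction energy of -33.2 kcal/mol in electronic energy between the minima at the two ends of the path at ωB97M-V/def2-TZVP//B3LYP-D3(BJ)/def2-SVP in the gas phase.

The same step has a reaction energy of -22.0 kcal/mol in electronic energy between the minima at the two ends of the path at B3LYP-D3(BJ)/def2-SVP in the gas phase.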